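`Cl[C:1]#[N+:7][O-:2].CO[C:8]1=[CH:9]CCC1=O>>CO[C@:8]12C(=O)CC[C@H:9]1[O:2][N:7]=[C:1]2Cl`

`Cl[C:1]#[N+:7][O-:2].C[C:8]1=[CH:9]CCC1=O>>C[C@:8]12C(=O)CC[C@H:9]1[O:2][N:7]=[C:1]2Cl`

The two reactions drawn here belong to one class: read from left to right, each is a 1,3-dipolar cycloaddition of a nitrile oxide to an alkene.

What the methoxy member and the methyl member share: the same chlorinated nitrile oxide, with chlorine on C1, a triple bond from C1 to N7, and O2 on N7. Its partner in each case is a five-membered ring ketone with a double bond between C8 and C9 in the ring. C8 is joined directly to the carbonyl carbon; C9 carries one hydrogen and is joined to a ring methylene.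

Bond changes, same for both: two bonds form, C1-C8 and O2-C9, and no bond breaks as drawn. C8-C9 drops to a single bond, and C1-N7 goes from triple to double.

The one difference is the group on C8: a methoxy group in the methoxy member, a methyl group in the methyl member. Note for later: it sits right on a reacting atom, one of the two alkene carbons, and that atom takes the new bond to C1.

Products: each is a fused bicycle. A new five-membered ring of C1, C8, C9, O2 and N7 shares the C8-C9 edge with the carbocycle. Chlorine stays on C1, the ketone is untouched, and C8 ends up with four non-hydrogen neighbours: its group, the carbonyl carbon, C9 and C1.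

At 1.0 kcal/mol or less a gap counts as too close to call; every barrier below is an electronic energy in the gas phase; the geometries come from B3LYP-D3(BJ)/def2-SVP for both levels; both members' barriers are counted from the separated molecules.

At B3LYP-D3(BJ)/def2-SVP, the methoxy member has a barrier of 5.9 kcal/mol and the methyl member one of 3.7 kcal/mol; the gap is 2.2 kcal/mol, and the lower barrier is the methyl member's.

At B3LYP-D3(BJ)/def2-TZVP the calculation gives 8.7 kcal/mol for the methoxy member and 6.7 kcal/mol for the methyl member: the two lie 2.0 kcal/mol apart, and the methyl member has the lower barrier.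

Between B3LYP-D3(BJ)/def2-SVP and B3LYP-D3(BJ)/def2-TZVP the two barriers move by +2.8 kcal/mol (the methoxy member) and +3.0 kcal/mol (the methyl member); taken as the methyl member's barrier less the methoxy member's, the gap is -2.2 kcal/mol at B3LYP-D3(BJ)/def2-SVP and -2.0 kcal/mol at B3LYP-D3(BJ)/def2-TZVP, a move of 0.2 kcal/mol.

Over 781 counted pairs, made of 884 reactions of this class, a barrier's move has a median size of 2.8 kcal/mol, a gap's move one of 0.3 kcal/mol, and eight of ten gaps move by no more than 0.7 kcal/mol; where the gap is called at B3LYP-D3(BJ)/def2-SVP, in 445 pairs, the order holds at B3LYP-D3(BJ)/def2-TZVP in 378, turns in none and is too close to call in 67; this pair is among those counted.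

Turning to a further pair of the class, what the gap is at B3LYP-D3(BJ)/def2-SVP serves as the estimate at B3LYP-D3(BJ)/def2-TZVP, and 0.7 kcal/mol is what eight of ten keep within; against a gap's 0.3 kcal/mol, a barrier's own median move is 2.8 kcal/mol: twice as much or more; these numbers leave aside how near either level comes to the truth.

This pair's own move of the gap, 0.2 kcal/mol, lies within the 0.7 kcal/mol of eight in ten; the pair's order holds: the methyl member has the lower barrier at B3LYP-D3(BJ)/def2-SVP and at B3LYP-D3(BJ)/def2-TZVP.

How often such an estimate holds was counted on some computed cases of the class; for further cases it may hold less often.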